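`COC[C:9]#[N+:1][CH-:3][C:4](C(F)(F)F)=[O:7]`

In the open-chain reactant, C9 carries a methoxymethyl group and is joined by a triple bond to N1, which bears the formal positive charge. N1 is bonded to C3, a carbon with one hydrogen and the formal negative charge. C3 is bonded to C4, and C4 holds a trifluoromethyl group and a double bond to O7. The two ends of this chain are therefore C9 and O7, and the reaction as drawn joins them: `COC[C:9]#[N+:1][CH-:3][C:4](C(F)(F)F)=[O:7]>>COC[c:9]1[n:1][cH:3][c:4](C(F)(F)F)[o:7]1`. As drawn, from left to right, this step is a ring closure of a C-acyl nitrile ylide to an oxazole. The bond C9-O7 forms in this step. The drawn product contains a five-membered ring with one nitrogen and one oxygen in it. In that ring C4-O7 drops to a single bond and C3-C4 gains double-bond character, while C9-N1 goes from a triple bond to a ring bond.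

How high is the saddle point between these two structures? Does that height stay the same from one kind of energy to the next? From which point is it counted, and where does the step lead?

Unless something else is named, an energy here is an electronic energy at ωB97M-V/def2-TZVP on geometries from B3LYP-D3(BJ)/def2-SVP in the gas phase and a barrier is counted from the reactant at its lowest located minimum. The saddle point of this step stands at a barrier of 1.0 kcal/mol above the reactant at its lowest located minimum, in electronic energy at ωB97M-V/def2-TZVP//B3LYP-D3(BJ)/def2-SVP in the gas phase. Zero-point energy is the vibrational energy that a molecule retains even in its lowest quantum state. Once this term enters, the step shows a barrier of 0.7 kcal/mol above the reactant at its lowest located minimum, in electronic energy with zero-point energy at ωB97M-V/def2-TZVP//B3LYP-D3(BJ)/def2-SVP in the gas phase. At the level of the geometries, going from electronic energy to electronic energy with zero-point energy at B3LYP-D3(BJ)/def2-SVP in the gas phase moves the barrier, counted from the reactant at its lowest located minimum, by 0.3 kcal/mol: the two values count as about the same. Enthalpy is the next kind of energy, and here the step has a barrier of 0.2 kcal/mol above the reactant at its lowest located minimum, in enthalpy at ωB97M-V/def2-TZVP//B3LYP-D3(BJ)/def2-SVP in the gas phase. Free energy with harmonic modes places the saddle point at a barrier of 1.5 kcal/mol above the reactant at its lowest located minimum, in free energy (harmonic, 1 atm) at ωB97M-V/def2-TZVP//B3LYP-D3(BJ)/def2-SVP in the gas phase. The low modes are then treated after Grimme, and the step has a barrier of 1.2 kcal/mol above the reactant at its lowest located minimum, in free energy (low modes after Grimme, 1 atm) at ωB97M-V/def2-TZVP//B3LYP-D3(BJ)/def2-SVP in the gas phase. Going from electronic energy to free energy (low modes after Grimme, 1 atm) at B3LYP-D3(BJ)/def2-SVP in the gas phase moves the barrier, counted from the reactant at its lowest located minimum, by 0.2 kcal/mol: the two values count as about the same. The standard state is the remaining setting. For the harmonic treatment, the calculation arrives at a barrier of 1.5 kcal/mol above the reactant at its lowest located minimum, in free energy (harmonic, 1 M) at ωB97M-V/def2-TZVP//B3LYP-D3(BJ)/def2-SVP in the gas phase. For the Grimme treatment, the step shows a barrier of 1.2 kcal/mol above the reactant at its lowest located minimum, in free energy (low modes after Grimme, 1 M) at ωB97M-V/def2-TZVP//B3LYP-D3(BJ)/def2-SVP in the gas phase.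

The starting point of the count is a separate matter. The minimum at the reactant end of the path serves as a starting point of its own, and the count from there yields a barrier of 1.0 kcal/mol above the minimum at the reactant end of the path, in electronic energy at ωB97M-V/def2-TZVP//B3LYP-D3(BJ)/def2-SVP in the gas phase.

What remains is where the path ends. The step has a -44.2 kcal/mol reaction energy between the minima at the two ends of the path, in electronic energy at ωB97M-V/def2-TZVP//B3LYP-D3(BJ)/def2-SVP in the gas phase. The geometry level gives a -35.3 kcal/mol reaction energy between the minima at the two ends of the path, in electronic energy at B3LYP-D3(BJ)/def2-SVP in the gas phase.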